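Let me start with what the two paths share. Both begin from the same pair of molecules, the ketene `CS[CH:7]=[C:9]=O` and the aldehyde `CC(C)(C)OC[CH:2]=[O:4]`. Both use the same labelled atoms. Written out, the trans lactone path is `CS[CH:7]=[C:9]=O.CC(C)(C)OC[CH:2]=[O:4]>>CS[C@H:7]1[C:9](=O)[O:4][C@@H:2]1COC(C)(C)C`, and the cis lactone path is `CS[CH:7]=[C:9]=O.CC(C)(C)OC[CH:2]=[O:4]>>CS[C@H:7]1[C:9](=O)[O:4][C@H:2]1COC(C)(C)C`.

I read the changes off the drawings. C7-C2 forms. C9-O4 forms. C7-C9 drops to a single bond. C2-O4 drops to a single bond. Each product is a lactone with a four-membered ring.

Now I track the atoms one at a time. C9 is the central carbon of the ketene. It keeps its outer oxygen and ends as the carbonyl carbon of the lactone. O4 starts as the aldehyde oxygen and ends as the ring oxygen. C2 starts as the aldehyde carbon and ends as a ring carbon carrying the tert-butoxymethyl group. C7 carries the methylthio group throughout and ends as the ring carbon beside the carbonyl.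

Where is the fork, then? The bonds are the same on both paths. The paths go by two names. The trans lactone path ends in `CS[C@H:7]1[C:9](=O)[O:4][C@@H:2]1COC(C)(C)C`, and the cis lactone path ends in `CS[C@H:7]1[C:9](=O)[O:4][C@H:2]1COC(C)(C)C`. I compare the two drawings and find one difference, the configuration at C2.

Three things are open. How high is the barrier on each path? Does one path have the lower barrier? Where do the two saddle points part?

I go to the saddle points now, and I fix my terms for progress. By bond order is meant the Wiberg bond order in the IAO basis, by charge the IAO charge, at B3LYP-D3(BJ)/def2-SVP. Where do the saddle points stand along their paths? The transition state is early in both paths.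

Next come the heights. Unless something else is named, an energy here is an electronic energy at ωB97M-V/def2-TZVP on geometries from B3LYP-D3(BJ)/def2-SVP in the gas phase, and a barrier is counted from the separated molecules. I set the two paths side by side. In the calculation, the barrier in electronic energy above the separated molecules at ωB97M-V/def2-TZVP//B3LYP-D3(BJ)/def2-SVP in the gas phase on the cis lactone path, 20.5 kcal/mol, and that on the trans lactone path, 21.0 kcal/mol, are about the same. How wide is the gap? The barrier in electronic energy above the separated molecules at ωB97M-V/def2-TZVP//B3LYP-D3(BJ)/def2-SVP in the gas phase of the trans lactone path and that of the cis lactone path lie 0.5 kcal/mol apart, which counts as about the same. My verdict on the fork is this: the cis lactone path and the trans lactone path lie too close to name a winner.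

That leaves the third question. What do the two saddle points have in common? The two paths are about the same in the mean share of their change in bond order that the two forming bonds have made and the charge on C9, all at the transition state. I move on to where they part, one quantity at a time. How evenly do the two new bonds move on each path? The synchronicity at the transition state of the cis lactone path, 0.90, is larger than that at the transition state of the trans lactone path, 0.66.

I turn to the charges, beginning with the carbon that carries the methylthio group. The charge on C7 at the transition state of the cis lactone path, -0.41 e, is more positive than that at the transition state of the trans lactone path, -0.45 e. Now the aldehyde carbon. The charge on C2 at the transition state of the trans lactone path, 0.20 e, is more negative than that at the transition state of the cis lactone path, 0.23 e. Now the aldehyde oxygen. The charge on O4 at the transition state of the cis lactone path, -0.43 e, is more negative than that at the transition state of the trans lactone path, -0.34 e.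

I step back to the two ends of the reaction, the pair of molecules and each lactone. As computed, the reaction energy in electronic energy between the separate, relaxed molecules of the two sides at ωB97M-V/def2-TZVP//B3LYP-D3(BJ)/def2-SVP in the gas phase on the cis lactone path, -33.8 kcal/mol, and that on the trans lactone path, -33.5 kcal/mol, are about the same.

The calculation holds one further pair of barriers, and I put it down as well: the barrier in electronic energy above the separated molecules at B3LYP-D3(BJ)/def2-SVP in the gas phase on the cis lactone path, 14.9 kcal/mol, and that on the trans lactone path, 14.9 kcal/mol, are about the same.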